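In the reaction as drawn, `Cc1cc[n:6][c:2]([N:5]=[N+:3]=[N-:7])c1>>Cc1cc[n:6]2[c:2](c1)[n:5][n:3][n:7]2`, the pyridine ring bears an azide group on C2 through N5, and C2 is bonded directly to the ring nitrogen N6. The azide chain runs from N5 through N3 to the terminal atom N7; as drawn, N3 carries a formal positive charge and N7 a formal negative charge. A methyl group stands on the ring carbon opposite N6 and is attached to none of the reacting atoms. On the right-hand side N7 is bonded to N6, so N6-N7 forms and N6 belongs to both rings. The product has a five-membered ring of four nitrogens and one carbon, fused to the six-membered ring, and carries no formal charges as drawn.

The step drawn here, read from left to right, is an azide-tetrazole ring closure.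

The saddle point of this step and the minima on both sides were optimised at B3LYP-D3(BJ)/def2-SVP, and this level is the geometry's own. How high is the barrier at each level, and how far apart do the levels place it? Which way does each shift go? Does the reaction energy keep one sign across the levels?

Barriers are counted from the reactant at its lowest located minimum; unless something else is named they are given in electronic energy, in the gas phase, at B3LYP-D3(BJ)/def2-SVP. Four other levels enter as single points on those optimised structures, with the saddle point and the minima left as they are. The shifts come one single point at a time. Going from B3LYP-D3(BJ)/def2-SVP to B3LYP/6-31G(d)//B3LYP-D3(BJ)/def2-SVP, in electronic energy in the gas phase, lowers the barrier, counted from the reactant at its lowest located minimum, by 2.1 kcal/mol. For the second single point, going from B3LYP-D3(BJ)/def2-SVP to PBE0-D3(BJ)/def2-SVP//B3LYP-D3(BJ)/def2-SVP, in electronic energy in the gas phase, moves the barrier, counted from the reactant at its lowest located minimum, by 0.2 kcal/mol, which counts as about the same. For the third, going from B3LYP-D3(BJ)/def2-SVP to ωB97M-V/def2-TZVP//B3LYP-D3(BJ)/def2-SVP, in electronic energy in the gas phase, moves the barrier, counted from the reactant at its lowest located minimum, by 0.5 kcal/mol, which counts as about the same. For the fourth, going from B3LYP-D3(BJ)/def2-SVP to ωB97X-D/6-311+G(d,p)//B3LYP-D3(BJ)/def2-SVP, in electronic energy in the gas phase, moves the barrier, counted from the reactant at its lowest located minimum, by 0.4 kcal/mol, which counts as about the same.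

Now the barriers themselves, level by level in the same order. The geometry's own level comes with a barrier in electronic energy above the reactant at its lowest located minimum at B3LYP-D3(BJ)/def2-SVP in the gas phase that comes to 20.3 kcal/mol. The single points then supply a barrier in electronic energy above the reactant at its lowest located minimum at B3LYP/6-31G(d)//B3LYP-D3(BJ)/def2-SVP in the gas phase that comes to 18.2 kcal/mol. Next comes a barrier in electronic energy above the reactant at its lowest located minimum at PBE0-D3(BJ)/def2-SVP//B3LYP-D3(BJ)/def2-SVP in the gas phase that comes to 20.5 kcal/mol. The third single point yields a barrier in electronic energy above the reactant at its lowest located minimum at ωB97M-V/def2-TZVP//B3LYP-D3(BJ)/def2-SVP in the gas phase that comes to 19.8 kcal/mol. The fourth yields a barrier in electronic energy above the reactant at its lowest located minimum at ωB97X-D/6-311+G(d,p)//B3LYP-D3(BJ)/def2-SVP in the gas phase that comes to 20.7 kcal/mol.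

And the two sides of the step, the open azide and the closed ring? The geometry's own level comes with a reaction energy of 1.0 kcal/mol in electronic energy between the separate, relaxed molecules of the two sides at B3LYP-D3(BJ)/def2-SVP in the gas phase. The single points then supply a reaction energy of -1.6 kcal/mol in electronic energy between the separate, relaxed molecules of the two sides at B3LYP/6-31G(d)//B3LYP-D3(BJ)/def2-SVP in the gas phase. Next comes a reaction energy of -3.3 kcal/mol in electronic energy between the separate, relaxed molecules of the two sides at PBE0-D3(BJ)/def2-SVP//B3LYP-D3(BJ)/def2-SVP in the gas phase. The third single point yields a reaction energy of -4.7 kcal/mol in electronic energy between the separate, relaxed molecules of the two sides at ωB97M-V/def2-TZVP//B3LYP-D3(BJ)/def2-SVP in the gas phase. The fourth yields a reaction energy of -3.5 kcal/mol in electronic energy between the separate, relaxed molecules of the two sides at ωB97X-D/6-311+G(d,p)//B3LYP-D3(BJ)/def2-SVP in the gas phase.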